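Let us put the step on the board: `COC(=O)C[C:5]#[N+:7][CH-:8][C:2](C(F)(F)F)=[O:3]>>COC(=O)C[c:5]1[n:7][cH:8][c:2](C(F)(F)F)[o:3]1`. We start with the bonds. C5-O3 forms, and that is the one new bond; the drawing has no bond that breaks outright. Around it the other bonds are redrawn: C2-O3 drops to a single bond, C8-C2 gains double-bond character, and C5-N7, a triple bond on the left, ends up inside the ring on the right. The step drawn here, read from left to right, is a ring closure of a C-acyl nitrile ylide to an oxazole. The product `COC(=O)Cc1ncc(C(F)(F)F)o1` carries a five-membered ring.

Now the neighbours. The trifluoromethyl group stands on C2, the carbonyl carbon whose oxygen O3 has to reach C5. The methylene with the ester group stands on C5. N7 carries the formal plus charge, and C8, with its one hydrogen, the formal minus charge. That leaves us a few questions for the board. How far apart are C5 and O3 at the saddle point? How much of the new bond exists there? Do the charges on its two ends move? How high is the climb, and where does the step end?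

Take the distance. The saddle point shows C5-O3 at 2.44 Å at the transition state, and the finished ring shows C5-O3 at 1.36 Å at the product end of the path. For the bookkeeping, by bond order is meant the Wiberg bond order in the IAO basis, by charge the IAO charge, at B3LYP-D3(BJ)/def2-SVP. The new bond stands at a bond order of 0.19 for C5-O3 at the transition state, and C5-O3 has covered 10% of the way to its product bond order. The bonds around it come out with a bond order of 1.28 for C8-C2, a bond order of 2.23 for C5-N7 and a bond order of 1.59 for C2-O3. Where between reactant and product does this structure lie? The transition state is early.

Now the two ends of the new bond. The reactant has a charge of 0.12 e on C5 at the reactant end of the path and a charge of -0.45 e on O3. The saddle point has a charge of 0.20 e on C5 at the transition state and a charge of -0.47 e on O3.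

We turn to the energies. For these, here the level is ωB97M-V/def2-TZVP//B3LYP-D3(BJ)/def2-SVP in the gas phase, energies are told in electronic energy and a barrier is measured from the reactant at its lowest located minimum, save where something else is named. How high is the climb? With the saddle point and the minima on both sides kept as optimised at B3LYP-D3(BJ)/def2-SVP, the barrier in electronic energy above the reactant at its lowest located minimum in the gas phase comes to 1.9 kcal/mol at B3LYP-D3(BJ)/def2-SVP, 2.4 kcal/mol at B3LYP/6-31G(d), 2.2 kcal/mol at M06-2X/def2-TZVP, 2.0 kcal/mol at ωB97X-D/def2-TZVP and 0.5 kcal/mol at ωB97M-V/def2-TZVP. Does a continuum medium move it? At B3LYP-D3(BJ)/def2-SVP, in electronic energy, the SMD (solvation model based on density) continuum model of acetonitrile in place of the gas phase moves the barrier, counted from the reactant at its lowest located minimum, by 0.3 kcal/mol: the two values count as about the same. And where does the step end? The calculation arrives at a reaction energy of -48.6 kcal/mol at ωB97M-V/def2-TZVP//B3LYP-D3(BJ)/def2-SVP in the gas phase, in electronic energy, between the reactant and the product, each at its lowest located minimum.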